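The reactant `C/[CH:9]=[CH:2]/[CH2:4][CH2:5]/[CH:8]=[CH:7]/C1OCCO1` is an open chain with two double bonds, C9-C2 and C8-C7, joined through the two methylene carbons C4 and C5. C9 carries a methyl group. C7 carries a dioxolane ring, a saturated ring of five atoms with two oxygen atoms, attached through the carbon that lies between these oxygens. In the product `C[C@@H:9]([CH:2]=[CH2:4])[C@H:7](C1OCCO1)[CH:8]=[CH2:5]` the two substituted carbons are bonded to each other, each has become a stereocentre, and each bears a vinyl group.

The bonds that change can be read directly from the two drawings. C9-C7 forms, and C4-C5 breaks. C9-C2 and C8-C7 each drop to a single bond, whereas C2-C4 and C5-C8 each rise to a double bond. The chain from C9 through C2, C4, C5 and C8 to C7 contains every atom involved, and at the saddle point the reacting atoms form a ring of six atoms in a boat shape. The saddle point and the minima on both sides were optimised at B3LYP-D3(BJ)/def2-SVP in the gas phase; each of the other levels enters as a single point on those geometries.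

How high is the barrier of this step, and by how much does the number differ when another level is applied to the same structures? A convention comes before any energy: unless something else is named, an energy here is an electronic energy at B3LYP-D3(BJ)/def2-SVP in the gas phase, and a barrier is counted from the reactant at its lowest located minimum.

The shifts are taken with one family of levels after the other. Set against B3LYP-D3(BJ)/def2-SVP, B3LYP/def2-SVP//B3LYP-D3(BJ)/def2-SVP raises the barrier, counted from the reactant at its lowest located minimum, by 2.9 kcal/mol, both in electronic energy in the gas phase. Set against B3LYP-D3(BJ)/def2-SVP, B3LYP/6-31G(d)//B3LYP-D3(BJ)/def2-SVP raises the barrier, counted from the reactant at its lowest located minimum, by 3.7 kcal/mol, both in electronic energy in the gas phase. Next come the two levels of the second family. Set against B3LYP-D3(BJ)/def2-SVP, ωB97X-D/6-311+G(d,p)//B3LYP-D3(BJ)/def2-SVP raises the barrier, counted from the reactant at its lowest located minimum, by 8.1 kcal/mol, both in electronic energy in the gas phase. Set against B3LYP-D3(BJ)/def2-SVP, ωB97X-D/def2-TZVP//B3LYP-D3(BJ)/def2-SVP raises the barrier, counted from the reactant at its lowest located minimum, by 8.4 kcal/mol, both in electronic energy in the gas phase.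

The barriers themselves come in the same order. At the geometry's own level the calculation finds a barrier of 41.7 kcal/mol in electronic energy above the reactant at its lowest located minimum at B3LYP-D3(BJ)/def2-SVP in the gas phase. The first single point yields a barrier of 44.6 kcal/mol in electronic energy above the reactant at its lowest located minimum at B3LYP/def2-SVP//B3LYP-D3(BJ)/def2-SVP in the gas phase. The next one gives a barrier of 45.4 kcal/mol in electronic energy above the reactant at its lowest located minimum at B3LYP/6-31G(d)//B3LYP-D3(BJ)/def2-SVP in the gas phase. In the second family the computed values are a barrier of 49.9 kcal/mol in electronic energy above the reactant at its lowest located minimum at ωB97X-D/6-311+G(d,p)//B3LYP-D3(BJ)/def2-SVP in the gas phase and a barrier of 50.2 kcal/mol in electronic energy above the reactant at its lowest located minimum at ωB97X-D/def2-TZVP//B3LYP-D3(BJ)/def2-SVP in the gas phase.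

What separates the two sides of the step in energy? The optimisation level returns a reaction energy of 1.9 kcal/mol in electronic energy between the separate, relaxed molecules of the two sides at B3LYP-D3(BJ)/def2-SVP in the gas phase. The two single points of the same family lead to a reaction energy of 4.4 kcal/mol in electronic energy between the separate, relaxed molecules of the two sides at B3LYP/def2-SVP//B3LYP-D3(BJ)/def2-SVP in the gas phase and a reaction energy of 5.4 kcal/mol in electronic energy between the separate, relaxed molecules of the two sides at B3LYP/6-31G(d)//B3LYP-D3(BJ)/def2-SVP in the gas phase. The remaining two levels give a reaction energy of 2.0 kcal/mol in electronic energy between the separate, relaxed molecules of the two sides at ωB97X-D/6-311+G(d,p)//B3LYP-D3(BJ)/def2-SVP in the gas phase and a reaction energy of 2.7 kcal/mol in electronic energy between the separate, relaxed molecules of the two sides at ωB97X-D/def2-TZVP//B3LYP-D3(BJ)/def2-SVP in the gas phase.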